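`N#CC[N:8]=[N+:7]=[N-:3].CC/[CH:9]=[CH:6]\C>>CC[C@H:9]1[N:3]=[N:7][N:8](CC#N)[C@H:6]1C`

`N#CC[N:8]=[N+:7]=[N-:3].C/[CH:6]=[CH:9]\C#N>>C[C@@H:6]1[N:8](CC#N)[N:7]=[N:3][C@@H:9]1C#N`

The pair shown is made of two reactions of a single class: each time, from left to right as drawn, a 1,3-dipolar cycloaddition of an azide to an alkene.

The ethyl member and the cyano member have the same azide on the left-hand side: a chain of N8, N7 and N3 with a cyanomethyl group on N8. Its partner in each case is an alkene whose double bond joins C6 to C9, with a methyl group on C6. The right-hand side of each reaction is a single molecule, a five-membered ring of C9, N3, N7, N8 and C6. Two bonds are new there, N8-C6 and N3-C9, and they tie the two ends of the azide chain to the two alkene carbons. No bond between these atoms is gone from the drawing; N8-N7 drops to a single bond, and C6-C9 drops to a single bond. The one group that differs is the substituent on C9: an ethyl group in the ethyl member, a cyano group in the cyano member. On the left-hand side this group sits directly on the alkene carbon C9. On the right-hand side it sits on that same atom, now a ring carbon bonded to N3, and thus directly on one end of the new bond N3-C9. The cyano group of the cyanomethyl chain is a separate group, one carbon away from N8 in both members.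

Only the medium changes; the reaction energies stay electronic and at B3LYP-D3(BJ)/def2-SVP; which member has the lower, that is the more negative, reaction energy is said only for differences above 1.0 kcal/mol; either member's reaction energy is a difference between the separate, relaxed molecules of the two sides: right-hand side less left-hand side; structures are not part of the comparison: reactants and products are the gas-phase ones in both media.

The reaction energies in the gas phase are -32.6 kcal/mol (the ethyl member) and -22.8 kcal/mol (the cyano member); the ethyl member's reaction energy is the lower of the two, by 9.8 kcal/mol.

The ethyl member has a reaction energy of -33.7 kcal/mol in a conductor-like polarizable continuum model of acetonitrile, the cyano member one of -23.3 kcal/mol; the difference comes to 10.4 kcal/mol, and the lower value belongs to the ethyl member.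

The cyano member's reaction energy less the ethyl member's equals the energy of an exchange on paper, in which the cyano member's reaction runs forwards and the ethyl member's backwards.

The shifts from the gas phase to the conductor-like model of acetonitrile are -1.1 kcal/mol (the ethyl member) and -0.5 kcal/mol (the cyano member): the difference goes from +9.8 kcal/mol to +10.4 kcal/mol, a change of 0.6 kcal/mol.

In this class, where 837 pairs of 758 reactions are counted, this change of medium shifts a reaction energy by 1.0 kcal/mol and the difference within a pair by 0.5 kcal/mol, median sizes; in eight pairs out of ten the difference changes by at most 1.3 kcal/mol; for the 574 pairs that can be ranked in the gas phase, the ranking in the conductor-like model of acetonitrile is the same in 505, reversed in 8 and too close to call in 61; the pairs counted for the class include this pair.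

If a pair is a new one of this class, the difference in the conductor-like model of acetonitrile can be put equal to the one in the gas phase, a rule that is off by 1.3 kcal/mol or less eight times out of ten; the ranking is kept in 505 of 574 ranked pairs; a difference changes by 0.5 kcal/mol in the median, a reaction energy on its own shifts by 1.0 kcal/mol: at least twice as much; agreement between the two settings is counted; the accuracy of the continuum model is a separate matter.

For this pair the rule is off by 0.6 kcal/mol, a miss within the 1.3 kcal/mol that covers eight pairs in ten; and the ethyl member keeps the lower reaction energy from the gas phase to the conductor-like model of acetonitrile.

How often such an estimate holds was counted on some computed cases of the class; for further cases it may hold less often.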